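`C[N+:2](=[CH2:9])[N-:8]C(=O)C(F)(F)F.Clc1ccc([C:1]#[CH:6])cc1>>C[N:2]1[CH2:9][CH:6]=[C:1](c2ccc(Cl)cc2)[N:8]1C(=O)C(F)(F)F`

`C[N+:2](=[CH2:9])[N-:8]C(=O)C(F)(F)F.N#CC[C:1]#[CH:6]>>C[N:2]1[CH2:9][CH:6]=[C:1](CC#N)[N:8]1C(=O)C(F)(F)F`

One class holds both reactions shown: taken from left to right as drawn, either one is a 1,3-dipolar cycloaddition of an azomethine imine to an alkyne.

The single change between the two structures lies on C1 of the alkyne: the 4-chlorophenyl member carries a 4-chlorophenyl group there, the cyanomethyl member a cyanomethyl group. The left-hand side of each reaction holds two separate molecules. One is the azomethine imine, the same in both members, with its methylene end C9 doubly bonded to N2. N2 bears the positive formal charge and a methyl group, and it is joined to N8, which bears the negative formal charge and a trifluoroacetyl group. The other molecule is the alkyne, with C1 and C6 joined by a triple bond. The right-hand side of each reaction holds one molecule, a five-membered ring made up of N2, C9, C6, C1 and N8, and the two formal charges are gone. Two bonds form, C9-C6 and N8-C1. C9-N2 drops to a single bond, and C6-C1 drops to a double bond. The changed group sits directly on C1 on both sides, so it stands on an atom whose bonds change. In the 4-chlorophenyl member a ring carbon is the atom bonded to C1, and the chlorine stands at the opposite end of that benzene ring. In the cyanomethyl member a methylene carbon is the atom bonded to C1, and the cyano group stands on that methylene carbon.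

Neither the level nor the medium changes: each number is a reaction energy at B3LYP-D3(BJ)/def2-SVP in the gas phase; lower means more negative or less positive, and a lower member is named only where the two differ by more than 1.0 kcal/mol; reactants and products keep the structures optimised at B3LYP-D3(BJ)/def2-SVP, where their harmonic frequencies are computed as well; both reaction energies are defined alike: the difference between the separate, relaxed molecules of the two sides, with the left-hand side subtracted; the zero-point-corrected energy of a molecule is its electronic energy together with what its harmonic vibrations hold at absolute zero.

The 4-chlorophenyl member has a reaction energy of -59.7 kcal/mol in electronic energy, the cyanomethyl member one of -63.9 kcal/mol; the difference comes to 4.2 kcal/mol, and the lower value belongs to the cyanomethyl member.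

In the zero-point-corrected energy the reaction energy of the 4-chlorophenyl member is -55.7 kcal/mol and that of the cyanomethyl member -59.4 kcal/mol: the cyanomethyl member is lower in reaction energy by 3.7 kcal/mol.

Run the cyanomethyl member's reaction forwards and the 4-chlorophenyl member's backwards, on paper: the energy of that exchange is the cyanomethyl member's reaction energy less the 4-chlorophenyl member's.

As the kind of energy changes, the 4-chlorophenyl member's reaction energy shifts by +4.0 kcal/mol, the cyanomethyl member's by +4.5 kcal/mol: the difference goes from -4.2 kcal/mol to -3.7 kcal/mol, a change of 0.5 kcal/mol.

For 263 counted pairs from 257 reactions of the class, a pair's difference changes by a median of 0.1 kcal/mol, against 4.4 kcal/mol for a reaction energy alone, both as sizes; in eight pairs out of ten the change is 0.3 kcal/mol or less; of 197 pairs with a lower member in electronic energy, that member is still the lower in the zero-point-corrected energy in 194, the other one in none, and the call is too close in 3; this pair was itself counted for the class.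

Looking ahead to the next pair of this class, no correction is applied: the difference in electronic energy is taken over in the zero-point-corrected energy, and eight times out of ten that misses by 0.3 kcal/mol or less; in 194 of the 197 ranked pairs the lower member stays the same; one reaction energy alone shifts by 4.4 kcal/mol in the median, at least double the 0.1 kcal/mol of a difference; the accuracy of the harmonic treatment is not what these counts test.

In this pair the difference changes by 0.5 kcal/mol, outside the rule's 0.3 kcal/mol; in electronic energy as in the zero-point-corrected energy, the lower reaction energy belongs to the cyanomethyl member.

How often such an estimate holds was counted on some computed cases of the class; for further cases it may hold less often.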